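`O=[S@:6](c1ccc(Cl)cc1)[O:7][CH2:5][C:4]#[CH:8]`

I start with the drawing. S6 carries a doubly bonded oxygen, a chlorophenyl ring and O7. O7 is bonded to the methylene carbon C5. C5 sits on C4, and C4 is triple-bonded to the terminal carbon C8, which has one hydrogen.

The reaction as drawn is `O=[S@:6](c1ccc(Cl)cc1)[O:7][CH2:5][C:4]#[CH:8]>>O=[S@@:6](c1ccc(Cl)cc1)([CH:8]=[C:4]=[CH2:5])=[O:7]`.

As drawn, from left to right, this step is a [2,3] rearrangement of a propargyl sulfinate to an allenyl sulfone.

I read off the changes. C8-S6 forms. C5-O7 breaks. C4-C5 rises to a double bond. O7-S6 rises to a double bond. C8-C4 goes from triple to double. At the transition state S6, O7, C5, C4 and C8 form a ring of five atoms.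

What should that cost? The forecaster reasoned that the sulfur lone pair would be well placed to reach C8 in so compact a ring. It reasoned that the sulfinyl group would readily take on sulfonyl character, and that charge separation would stay small. The forecaster thought that bending the alkyne toward the allene would cost some energy. It argued that a terminal alkyne carbon would be a poorer nucleophile than an alkene carbon.

And the overall energy? The forecaster expected the reaction to release energy clearly. It reasoned that a sulfone with two strong sulfur-oxygen double bonds would be a large gain. It expected the change from alkyne to allene to give back some of that gain.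

Now I need an energy, and I fix the terms: the level is ωB97M-V/def2-TZVP//B3LYP-D3(BJ)/def2-SVP in the gas phase and the energies are given in electronic energy, unless something else is named; a barrier is counted from the reactant at its lowest located minimum.

I begin with the climb itself. The calculation arrives at a 28.2 kcal/mol barrier in electronic energy above the reactant at its lowest located minimum at ωB97M-V/def2-TZVP//B3LYP-D3(BJ)/def2-SVP in the gas phase.

The blind forecast of 22.0 kcal/mol for the barrier in electronic energy above the reactant at its lowest located minimum at ωB97M-V/def2-TZVP//B3LYP-D3(BJ)/def2-SVP in the gas phase came out 6.2 kcal/mol too low.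

I move on to zero-point energy. Here I take a 28.0 kcal/mol barrier in electronic energy with zero-point energy above the reactant at its lowest located minimum at ωB97M-V/def2-TZVP//B3LYP-D3(BJ)/def2-SVP in the gas phase.

The enthalpy of activation is the enthalpy difference between saddle point and reactant: electronic energy, zero-point energy and thermal energy of motion, with the pressure-volume term.

Going from electronic energy to enthalpy at B3LYP-D3(BJ)/def2-SVP in the gas phase lowers the barrier, counted from the reactant at its lowest located minimum, by 1.1 kcal/mol. I write down a 27.1 kcal/mol barrier in enthalpy above the reactant at its lowest located minimum at ωB97M-V/def2-TZVP//B3LYP-D3(BJ)/def2-SVP in the gas phase.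

Now free energy. Going from electronic energy to free energy (harmonic, 1 atm) at B3LYP-D3(BJ)/def2-SVP in the gas phase raises the barrier, counted from the reactant at its lowest located minimum, by 2.0 kcal/mol. I commit to a 30.2 kcal/mol barrier in free energy (harmonic, 1 atm) above the reactant at its lowest located minimum at ωB97M-V/def2-TZVP//B3LYP-D3(BJ)/def2-SVP in the gas phase.

Then the low modes. Their treatment yields a 29.3 kcal/mol barrier in free energy (low modes after Grimme, 1 atm) above the reactant at its lowest located minimum at ωB97M-V/def2-TZVP//B3LYP-D3(BJ)/def2-SVP in the gas phase.

One thing remains on this side, the standard state. The harmonic treatment gives a 30.2 kcal/mol barrier in free energy (harmonic, 1 M) above the reactant at its lowest located minimum at ωB97M-V/def2-TZVP//B3LYP-D3(BJ)/def2-SVP in the gas phase. The Grimme treatment gives a 29.3 kcal/mol barrier in free energy (low modes after Grimme, 1 M) above the reactant at its lowest located minimum at ωB97M-V/def2-TZVP//B3LYP-D3(BJ)/def2-SVP in the gas phase.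

I turn to where the step leads.

The path has a reaction energy in electronic energy between the minima at the two ends of the path at ωB97M-V/def2-TZVP//B3LYP-D3(BJ)/def2-SVP in the gas phase that comes to -14.4 kcal/mol.

It also has a reaction energy in electronic energy between the minima at the two ends of the path at B3LYP-D3(BJ)/def2-SVP in the gas phase that comes to -1.9 kcal/mol.

The two sides show a reaction energy in electronic energy between the separate, relaxed molecules of the two sides at ωB97M-V/def2-TZVP//B3LYP-D3(BJ)/def2-SVP in the gas phase that comes to -14.4 kcal/mol.

The blind forecast of -18.0 kcal/mol for the reaction energy in electronic energy between the separate, relaxed molecules of the two sides at ωB97M-V/def2-TZVP//B3LYP-D3(BJ)/def2-SVP in the gas phase came out 3.6 kcal/mol too low.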